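`[CH2:7]=[O+:1][O-:2].C[C:6](c1ccccc1)=[CH2:8]>>C[C:6]1(c2ccccc2)[CH2:7][O:1][O:2][CH2:8]1`

`[CH2:7]=[O+:1][O-:2].CCO[C:6](C)=[CH2:8]>>CCO[C:6]1(C)[CH2:7][O:1][O:2][CH2:8]1`

The pair shown is made of two reactions of a single class: from left to right as drawn, a 1,3-dipolar cycloaddition of a carbonyl oxide to an alkene each time.

The phenyl member carries a phenyl group on C6 at the place where the ethoxy member carries an ethoxy group. On the left-hand side of each reaction stand two separate molecules: the carbonyl oxide, in which C7 is double-bonded to O1, O1 bears a positive formal charge and the terminal O2 a negative one, and an alkene, whose double bond C6-C8 joins the substituted carbon C6 to the methylene end C8. On the right-hand side stands one molecule, a neutral five-membered ring that runs C6, C7, O1, O2, C8 and closes back onto C6. Two bonds form, identically in both members: C7-C6 joins the carbon of the carbonyl oxide to C6, and O2-C8 joins the terminal oxygen to the methylene end. C7-O1 drops to a single bond, C6-C8 drops to a single bond, and the formal charges on O1 and O2 are gone. The changed group is attached directly to C6, an atom whose bonds change: the phenyl group through a ring carbon, the ethoxy group through its oxygen. On the left-hand side C6 is an alkene carbon; on the right-hand side it is a ring carbon, bonded to both C7 and C8.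

Reaction energies are ranked with their signs, the more negative being the lower, and not ranked at 1.0 kcal/mol or less apart; what is compared throughout is the reaction energy at B3LYP-D3(BJ)/def2-SVP in the gas phase; reactants and products keep the structures optimised at B3LYP-D3(BJ)/def2-SVP, where their harmonic frequencies are computed as well; for both members the reaction energy is taken between the separate, relaxed molecules of the two sides, right-hand side less left-hand side; in the zero-point-corrected energy each molecule's electronic energy is raised by the zero-point energy of its harmonic vibrations. In electronic energy the reaction energy of the phenyl member is -63.3 kcal/mol and that of the ethoxy member -59.6 kcal/mol: a difference of 3.7 kcal/mol, and the phenyl member lies lower. In the zero-point-corrected energy the phenyl member shows a reaction energy of -57.9 kcal/mol, the ethoxy member one of -54.7 kcal/mol; the two differ by 3.2 kcal/mol, with the phenyl member the lower. Run the ethoxy member's reaction forwards and the phenyl member's backwards, on paper: the energy of that exchange is the ethoxy member's reaction energy less the phenyl member's. As the kind of energy changes, the phenyl member's reaction energy shifts by +5.4 kcal/mol, the ethoxy member's by +4.9 kcal/mol; the difference reads +3.7 kcal/mol in electronic energy and +3.2 kcal/mol in the zero-point-corrected energy and so changes by 0.5 kcal/mol. For this class the count runs over 196 pairs, which draw on 175 reactions: by size, reaction energies shift by 5.2 kcal/mol in the median and differences change by 0.2 kcal/mol; eight in ten differences change by no more than 0.4 kcal/mol; for the 136 pairs that can be ranked in electronic energy, the ranking in the zero-point-corrected energy is the same in 130, reversed in none and too close to call in 6; that count includes this pair. In the case of one more pair from this class, take the difference in the zero-point-corrected energy to be its value in electronic energy: within 0.4 kcal/mol of that value eight times out of ten; the ranking is kept in 130 of 136 ranked pairs; the 0.2 kcal/mol of a difference compares with 5.2 kcal/mol for a reaction energy on its own: at least double; the 0.4 kcal/mol reflects how the differences scatter, not how accurate the harmonic treatment is. For this pair the rule is off by 0.5 kcal/mol, a miss outside the 0.4 kcal/mol that covers eight pairs in ten; the ranking is the same both times: the phenyl member lies lower in electronic energy and in the zero-point-corrected energy.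

How often such an estimate holds was counted on some computed cases of the class; for further cases it may hold less often.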